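`N#C[C:4]#[N+:8][O-:3].CO/[CH:2]=[CH:7]\C>>CO[C@H:2]1[O:3][N:8]=[C:4](C#N)[C@H:7]1C`

`N#C[C:4]#[N+:8][O-:3].C/[CH:7]=[CH:2]\C#N>>C[C@@H:7]1[C:4](C#N)=[N:8][O:3][C@@H:2]1C#N`

Each of the two reactions drawn here, read from left to right, is a 1,3-dipolar cycloaddition of a nitrile oxide to an alkene.

Both reactions start from one nitrile oxide, `N#C[C:4]#[N+:8][O-:3]`: a chain of C4, N8 and O3, with a triple bond between C4 and N8, a formal positive charge on N8, a formal negative charge on O3 and a cyano group on C4. Each partner is an alkene with a double bond between C7 and C2 and a methyl group on C7. In each reaction two bonds form, C4-C7 and O3-C2. C4-N8 drops to a double bond, and C7-C2 drops to a single bond. No bond breaks as drawn.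

The one group that is changed stands on C2: the methoxy member carries a methoxy group there, attached through its oxygen, and the cyano member carries a cyano group, attached through its carbon. C2 is an end of the new bond to O3, so the varied group sits directly on an atom that gains a bond.

The products are `CO[C@H:2]1[O:3][N:8]=[C:4](C#N)[C@H:7]1C` for the methoxy member and `C[C@@H:7]1[C:4](C#N)=[N:8][O:3][C@@H:2]1C#N` for the cyano member. Each is a five-membered ring of C2, O3, N8, C4 and C7, with stereocentres drawn at C2 and C7. The product of the cyano member thus bears two cyano groups, one on C4 and one on C2.

Both kinds of energy are computed on one set of geometries, optimised at B3LYP-D3(BJ)/def2-SVP, with the harmonic frequencies from there; the level and the medium stay the same throughout: B3LYP-D3(BJ)/def2-SVP, in the gas phase; either member's barrier starts from the separated molecules; gaps of 1.0 kcal/mol or less are left uncalled; 298.15 K and 1 atm, ideal gas, are the conditions of the free energies; from two separated molecules a barrier in free energy also counts the free motion that is lost when the two move as one at the saddle point, which the electronic energy leaves out.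

In electronic energy one finds a barrier of 4.2 kcal/mol for the methoxy member and of 11.8 kcal/mol for the cyano member: the two lie 7.6 kcal/mol apart, and the methoxy member has the lower barrier.

The methoxy member's barrier stands at 15.8 kcal/mol and the cyano member's at 23.0 kcal/mol in free energy; between the two lies a gap of 7.2 kcal/mol, the methoxy member being the lower.

From electronic energy to free energy the methoxy member's barrier moves by +11.6 kcal/mol and the cyano member's by +11.2 kcal/mol; with its sign, as the cyano member's barrier less the methoxy member's, the gap reads +7.6 kcal/mol and then +7.2 kcal/mol: a move of 0.4 kcal/mol.

Taking the counted pairs of the class together, 847 pairs of 938 reactions, the same change of the kind of energy moves a barrier by 13.0 kcal/mol in the median and a pair's gap by 0.4 kcal/mol, sizes without sign; eight of ten gaps move by 0.8 kcal/mol or less; of the 475 pairs whose gap is called in electronic energy, the order in free energy is the same in 394, the reverse in none and too close to call in 81; this pair is one of those counted.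

For a further pair of this class, take the gap in electronic energy as the estimate of the gap in free energy, usually to within 0.8 kcal/mol; a single barrier is another matter: its median move, 13.0 kcal/mol, is at least twice the gap's, 0.4 kcal/mol; none of these numbers says how accurate the harmonic treatment is.

This pair's own move of the gap, 0.4 kcal/mol, lies within the 0.8 kcal/mol that covers eight cases of ten; and the order stands: the lower barrier is the methoxy member's in electronic energy and in free energy.

How often such an estimate holds was counted on some computed cases of the class; for further cases it may hold less often.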